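`C[C@H:3]1[CH:8]=[CH:5][CH2:1][N:2]=[N:4]1>>C/[CH:3]=[CH:8]\[CH:5]=[CH2:1].[N:2]#[N:4]`

`Brc1ccc([C@H:3]2[CH:8]=[CH:5][CH2:1][N:2]=[N:4]2)cc1>>Brc1ccc(/[CH:3]=[CH:8]\[CH:5]=[CH2:1])cc1.[N:2]#[N:4]`

One class holds both reactions shown: taken from left to right as drawn, either one is a retro-Diels-Alder loss of dinitrogen from a 3,6-dihydropyridazine to a diene.

The methyl member and the 4-bromophenyl member have the same six-membered ring on the left-hand side, and the right-hand side of each holds two separate molecules, an open-chain diene and dinitrogen. Around the ring the atoms run C3, C8, C5, C1, N2, N4 and back to C3, with a double bond at C8-C5 and another at N2-N4. Two bonds of the ring are gone on the right-hand side: C3-N4 and C1-N2. The diene chain runs C3, C8, C5, C1. In it, C3-C8 and C5-C1, single bonds on the left-hand side, are double bonds, and C8-C5 is a single bond. N2-N4 is a triple bond in dinitrogen. The one group that is changed stands on C3: a methyl group in the methyl member, a 4-bromophenyl group in the 4-bromophenyl member. On the left-hand side it is on an atom whose bonds change, the carbon bonded to N4. On the right-hand side it is on that same atom, now one end of the diene chain. C1, the other carbon that loses its bond to nitrogen, is the methylene end of the diene in both members.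

Reaction energies are ranked with their signs, the more negative being the lower, and not ranked at 1.0 kcal/mol or less apart; neither kind of energy has structures of its own: structures and harmonic frequencies are those of B3LYP-D3(BJ)/def2-SVP; either member's reaction energy is a difference between the separate, relaxed molecules of the two sides: right-hand side less left-hand side; the reaction energies compared come from the single level B3LYP-D3(BJ)/def2-SVP, for the gas phase; in the free energies the temperature is 298.15 K and each molecule is an ideal gas at 1 atm; both reactions split one molecule into two; the entropy gained with the new free motion enters only the free energy, with a minus sign.

In electronic energy the methyl member shows a reaction energy of -33.0 kcal/mol, the 4-bromophenyl member one of -35.0 kcal/mol; the 4-bromophenyl member's reaction energy is the lower of the two, by 2.0 kcal/mol.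

The methyl member's reaction energy in free energy amounts to -48.4 kcal/mol, the 4-bromophenyl member's to -49.8 kcal/mol: the 4-bromophenyl member is lower in reaction energy by 1.4 kcal/mol.

The 4-bromophenyl member's reaction energy less the methyl member's equals the energy of an exchange on paper, in which the 4-bromophenyl member's reaction runs forwards and the methyl member's backwards.

From electronic energy to free energy, -15.4 kcal/mol is the shift of the methyl member's reaction energy and -14.8 kcal/mol that of the 4-bromophenyl member's; the difference between the two changes by 0.6 kcal/mol, from -2.0 kcal/mol to -1.4 kcal/mol.

From 253 reactions of this class 315 pairs were formed and counted: signs aside, the median is 14.8 kcal/mol for a reaction energy's shift and 0.4 kcal/mol for a difference's change, and 0.8 kcal/mol bounds the change in eight pairs out of ten; of 240 pairs with a lower member in electronic energy, that member is still the lower in free energy in 216, the other one in none, and the call is too close in 24; this pair was itself counted.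

In the case of one more pair from this class, the difference in electronic energy is kept as the estimate in free energy, with 0.8 kcal/mol either way covering eight cases out of ten; in 216 of the 240 ranked pairs the lower member stays the same; one reaction energy alone shifts by 14.8 kcal/mol in the median, at least double the 0.4 kcal/mol of a difference; the counts compare one setting with the other and give no verdict on the harmonic treatment.

For this pair the rule is off by 0.6 kcal/mol, a miss within the 0.8 kcal/mol that covers eight pairs in ten; the ranking is the same both times: the 4-bromophenyl member lies lower in electronic energy and in free energy.

How often such an estimate holds was counted on some computed cases of the class; for further cases it may hold less often.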